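Which groups sit on the reacting atoms? In the diazo compound `COC(=O)[C:3](C#N)=[N+:8]=[N-:2]`, the carbon C3 carries a methyl ester group and a cyano group, and it is doubly bonded to N8, which bears a formal positive charge. N8 is in turn joined to the terminal N2, which bears a formal negative charge. In the alkyne `C1CC1[C:7]#[CH:4]`, the two ends carry different groups: C7 carries a cyclopropyl group, and C4 carries a hydrogen.

Which atoms are joined in the product? The drawn product is `COC(=O)[C@:3]1(C#N)[N:8]=[N:2][CH:4]=[C:7]1C1CC1`. Its ring has five atoms: C3, N8, N2, C4 and C7. C3-C7 is a new bond, and N2-C4 is a new bond. Each of the two molecules gives both of its ends to the ring, and the ester group, the cyano group and the cyclopropyl group all stay outside it.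

Which end of the alkyne meets which end of the diazo unit? C3 bonds to C7, the carbon with the cyclopropyl group, and N2 bonds to C4, the carbon with the hydrogen. In the ring, C3 therefore carries four single bonds, to the ester carbon, the cyano carbon, N8 and C7. N8 and N2 are joined by a double bond, and C4 and C7 by another, and the drawn product bears no formal charges.

What does the step look like at its saddle point? There the reacting atoms form a ring of five atoms, with the ester carbonyl group s-cis to the reacting C3-N8 double bond. C3-C7 and N2-C4 form in the same step.

How high is this saddle point? Energies are electronic, at B3LYP-D3(BJ)/def2-SVP; the barrier is counted from the complex of the two partners; each number in a solvent rests on single points at the gas-phase geometries and is set against the gas phase; 0.5 kcal/mol or less counts as about the same. For this ring closure, the calculation finds a barrier of 22.8 kcal/mol in the gas phase. The conductor-like model raises the barrier by 0.8 kcal/mol in acetonitrile and raises it by 0.5 kcal/mol in toluene: the second counts as about the same as in the gas phase. SMD raises the barrier by 0.5 kcal/mol in acetonitrile and raises it by 0.2 kcal/mol in toluene: both count as about the same as in the gas phase. The conductor-like model and SMD lie within 0.5 kcal/mol of each other in the barrier, for each solvent.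

The charges are IAO charges. The labelled atoms are C3, N8 and N2 of the diazo unit and C7 and C4 of the alkyne: C3-C7 and N2-C4 form, C3-N8 drops to a single bond, C7-C4 drops from a triple to a double bond, and N8-N2 is drawn as a double bond on both sides. The labelled atoms bear 0.27 e less charge, whatever its sign, at the transition state than at the reactant end of the path. In every 100 steps computed alike whose labelled atoms bear over 0.10 e less charge, signs aside, at the transition state, acetonitrile in the conductor-like model lowers the barrier in 31, raises it in 31 and leaves it about the same in 38: this step belongs to the 31 with the higher barrier; in SMD acetonitrile leaves this step's barrier about the same.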